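Bonds to make and break in `COC(=O)c1ccc(/[CH:5]=[CH:8]\[CH2:9][O:7][CH:1]=[CH2:6])cc1>>COC(=O)c1ccc([C@H:5]([CH2:6][CH:1]=[O:7])[CH:8]=[CH2:9])cc1`: C6-C5 forms, joining the methylene end of the vinyl group to the alkene carbon that carries the benzene ring, and O7-C9 breaks, which cuts the ether at its saturated side. Note for later: the reactant is an ether whose oxygen O7 carries the vinyl carbon C1 on one side and the methylene C9 on the other. C1 bears one hydrogen and is double-bonded to the methylene C6. C9 sits on C8, and C8 is double-bonded to C5, with one hydrogen on each of these two alkene carbons. C5 holds the benzene ring, and that ring has a methyl ester para to C5. Across the double bond between C5 and C8, the ring and C9 are drawn cis. Reading along the chain from C6 gives C1, O7, C9, C8, C5: six atoms, open in the drawing. At the oxygen end, C6-C1 drops to a single bond and C1-O7 rises to a double bond, which makes C1 an aldehyde carbon. At the other end, C8-C5 drops to a single bond and C9-C8 rises to a double bond. C5 now bears a hydrogen, the benzene ring, a new vinyl group and the methylene that leads to the aldehyde.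
The numbers of 52 reactions of our own computing, each, as drawn, a Claisen-type [3,3]-sigmatropic rearrangement of an allyl vinyl or allyl aryl ether, sulfide or amine, stand together on a card (a summary in numbers, counted over reactions of one class) of this reaction's class; all of them start from 3-methylbut-2-enyl vinyl ether or a 6-substituted allyl vinyl ether; for each the path counted is the one that passes through a boat-shaped saddle point. At ωB97M-V/def2-TZVP//B3LYP-D3(BJ)/def2-SVP in the gas phase, all energies are electronic; a barrier counts from the minimum at the reactant end of the path. On the card the middle eight tenths of the barriers run from 37.3 kcal/mol to 41.1 kcal/mol, around a median of 39.6 kcal/mol. For a member left out, the estimate by the others' median lies 1.4 kcal/mol from its calculated barrier on the mean; it comes within two kcal/mol for 79% of the members. Without this reaction in the count the card's median, its estimate, is 39.5 kcal/mol. For this reaction the calculation gives a barrier of 40.5 kcal/mol. That lies inside the span of the card's middle eight tenths. The estimate is 1.0 kcal/mol too low; this miss is smaller than the card's mean error, 1.4 kcal/mol. At the saddle point, the card has C6-C5 between 2.44 Å and 2.52 Å in eight of ten reactions and estimates 2.49 Å; calculated: 2.50 Å; the card has O7-C9 between 1.97 Å and 2.10 Å in eight of ten reactions and estimates 2.03 Å; calculated: 2.03 Å.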